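The step is drawn here: `[Rh+2:1]<-1<-2<-3<-4(<-[c]5([c]4(C)[c]1(C)[c-]2(C)[c]35C)C)(<-[n:4]1c(nccc1-c1[cH:3]cc(S(Nc2ccc(Cl)cc2)(=O)=O)s1)SC)[O:5]C(C(C)(C)C)=[O:6]>>[Rh+2:1]<-1<-2<-3<-4<-5([c:3]6cc(sc6-c6[n:4]5c(ncc6)SC)S(=O)(Nc5ccc(cc5)Cl)=O)(<-[O:5]=C([OH:6])C(C)(C)C)<-[c-]5([c]1([c]2(C)[c]3([c]45C)C)C)C`. Begin at the far end of the drawing, at the chlorophenyl ring. A sulfonamide nitrogen joins this ring to a sulfonyl group, and the sulfonyl sulfur sits on a thiophene ring. Beside the thiophene sulfur, on the opposite side of that ring, a carbon bears a pyrimidine ring, and the next carbon along is C3, which carries H3. The pyrimidine has a methylthio group on the carbon beside N4, and through N4 the whole ligand reaches Rh1. A neural network potential named OrbMol v2 produced the structures and energies. At the start Rh1 carries pentamethylcyclopentadienyl and pivalate. In the drawing, O5 of the pivalate sits on Rh1, while O6 is its carbonyl oxygen. What happens here is a carbon-hydrogen cleavage at rhodium in which a bound carboxylate takes the hydrogen. As drawn, Rh1-C3 and H3-O6 form, and C3-H3 breaks.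

The drawing leaves several matters open. Does C3 already reach toward Rh1 at the start? At the start C3 is within reach of Rh1, a contact that is not drawn. What charge does the whole complex carry, and does a partner ion accompany it? The whole is a singly charged cation, computed without a counterion. Which form of the pivalate begins the count of energy? Where does H3 stand between C3 and O6 at the saddle point?

Now follow the shape through the three points. Rh1-C3 is 2.58 Å at the start, 2.24 Å at the transition state and 2.04 Å at the end. C3-H3 goes from 1.08 Å at the start to 1.32 Å at the saddle point, and at the transition state H3-O6 is 1.32 Å, at the end 0.98 Å. The angle C3-H3-O6 is 168° at the saddle, and the angle O5-Rh1-C3 measures 99° in the transition state. In the final drawing pivalic acid sits on Rh1 through O5, and C3 and N4 complete a ring with the metal through the thiophene and pyrimidine carbons. The angle N4-Rh1-C3 is 77° in the transition structure and 78° at the end. At the start Rh1-N4 is 2.16 Å, at the transition state 2.17 Å, at the end 2.15 Å. Rh1-O5 runs from 2.05 Å through 2.09 Å at the saddle point to 2.17 Å.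

The energies come last. OrbMol v2 imitates ωB97M-V/def2-TZVPD; a small network trained at this level on similar steps corrected its electronic energies. Electronic energies contain no zero-point energy, while a hydrogen moves in this step. Gas-phase electronic energy is meant, measured from the starting form. The path passes over a barrier that comes to 6.5 kcal/mol. The path began from a single starting conformer. The barrier starts from the form with a free carboxylate arm, not from the chelate. The step ends 10.0 kcal/mol below its start.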